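`N#C[C@H:8]1[C:3](=O)[CH:7]=[C:1]1C1CC1`

Let me read the drawing before anything else. The ring has four atoms. C8 carries the cyano group and one hydrogen. C1 carries the cyclopropyl group. C3 is the carbonyl carbon, bonded to C8 on one side and to C7 on the other. C7 carries one hydrogen and is double-bonded to C1. C8 and C1 are neighbours in the ring, so the two substituents sit on adjacent carbons. C3 and C1 lie across the ring from each other. C8 is the one stereocentre as drawn.

I write the step down: `N#C[C@H:8]1[C:3](=O)[CH:7]=[C:1]1C1CC1>>N#C/[CH:8]=[C:1](/C1CC1)[CH:7]=[C:3]=O`. The step drawn here, read from left to right, is an electrocyclic ring opening of a cyclobutenone to a vinylketene.

Now I count what changes. C3-C8 breaks. That is the one bond lost, and no bond forms. C3-C7 rises to a double bond. C1-C8 rises to a double bond. C7-C1 drops to a single bond. C3 ends up with two double bonds, one to C7 and one to oxygen. The cyano group stays on C8. The cyclopropyl group stays on C1, and its small ring is untouched. The four-membered ring is gone, and an open chain is left.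

What would one guess from the structures alone? The forecaster reasoned that nothing would be transferred here. It reasoned that the reorganisation would be entirely pericyclic. The path should then pass through a single transition state with no intermediate, and that would make one stage.

Next comes the height. The forecaster pictured the cyano group rotating inward during the opening. It thought that an inward cyano group should lower the barrier against the unsubstituted ring. The forecaster reasoned that the cyclopropyl group should help too, through conjugation. The forecaster expected both groups to bring the barrier down from the parent's value.

Then the place of the saddle. The forecaster expected only a mild driving force. It pictured a bond only partly broken at the saddle. The transition state should then be central, neither early nor late.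

Now I walk the path, starting from the ring. Barriers are counted from the minimum at the reactant end of the path; unless something else is named they are given in electronic energy, in the gas phase, at B3LYP-D3(BJ)/def2-SVP. Bond orders are Wiberg bond orders in the IAO basis and charges are IAO charges. My gauge is the bond that is lost, C3-C8. I fix on one distance and one order, and I stay with them.

What do I see partway up the climb? At 23% of the stretch of the path in which the bonds change the electronic energy at B3LYP-D3(BJ)/def2-SVP in the gas phase is 13.4 kcal/mol above the minimum at the reactant end of the path, with C3-C8 at 1.84 Å (bond order 0.67).

Where is the top of the climb? The transition state lies at 57% of the stretch of the path in which the bonds change. And where does my gauge bond stand in its own change? C3-C8 is half changed at 49% of that stretch.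

I want the height of that top now. The calculation gives a barrier in electronic energy above the minimum at the reactant end of the path at B3LYP-D3(BJ)/def2-SVP in the gas phase that comes to 20.8 kcal/mol. Beside it stands a barrier in electronic energy above the minimum at the reactant end of the path at ωB97M-V/def2-TZVP//B3LYP-D3(BJ)/def2-SVP in the gas phase that comes to 23.7 kcal/mol. On the height, the blind forecast of 24.0 kcal/mol for the barrier in electronic energy above the minimum at the reactant end of the path at B3LYP-D3(BJ)/def2-SVP in the gas phase came out 3.2 kcal/mol too high. As for position, the blind forecast that the transition state would be central does not hold: judged by how far the bond changes have come, the transition state is late.

How many stages does the path have? The forecast that the path would run in one stage holds: the path has a single stage.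

I go past the top and keep my eye on C3-C8. At 96% of the stretch of the path in which the bonds change the electronic energy at B3LYP-D3(BJ)/def2-SVP in the gas phase is 11.3 kcal/mol above the minimum at the reactant end of the path, with C3-C8 at 2.51 Å (bond order 0.10). The point at 96% of that stretch is not the path's end: its energy stands 18.7 kcal/mol above the minimum at the product end of the path. The step as a whole comes with a reaction energy in electronic energy between the minima at the two ends of the path at B3LYP-D3(BJ)/def2-SVP in the gas phase that comes to -7.4 kcal/mol.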